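Start with the bonds that have to be made and broken, and read them off the drawing: `CN(C)C(=O)[CH2:7][C:2](C)(C)[Se@:5](C)=[O:8]>>CN(C)C(=O)[CH:7]=[C:2](C)C.C[Se:5][OH:8]`. As drawn, from left to right, this step is a selenoxide syn elimination. What do you have to make? One new bond, H7-O8. What do you have to break? Two bonds, H7-C7 and C2-Se5. Now take the left side, where you have one molecule, `CN(C)C(=O)[CH2:7][C:2](C)(C)[Se@:5](C)=[O:8]`. What sits on C2? Two methyl groups, Se5 and C7. What sits on Se5? A methyl group of its own and O8, drawn with a double bond to selenium. And on C7? You find H7, a second hydrogen and the carbonyl carbon of the dimethylamide group. Now look to the right, where you have two molecules. The first is `C[C:2](C)=[CH:7]C(=O)N(C)C`, an unsaturated amide: C7-C2 rises to a double bond, with the two methyl groups on C2 and with one hydrogen and the dimethylamide group on C7. The second is `C[Se:5][OH:8]`, a small molecule with a methyl group on Se5 and a single bond from selenium to O8. Where has H7 gone? H7 passes from C7 to O8, and O8 leaves C2 behind along with Se5. Each reaction energy is taken between the separate, relaxed molecules of the two sides; the comparison is of electronic energies in the gas phase; the two levels differ in how the energy is computed, not in the structures: the geometries are those of B3LYP-D3(BJ)/def2-SVP. This step's reaction energy reads -9.2 kcal/mol at B3LYP/def2-SVP and 1.1 kcal/mol at B3LYP-D3(BJ)/def2-SVP; that is a shift of +10.3 kcal/mol; so the reaction energy changes sign with the level. Within the class, over 99 counted steps, the shift has its median at +8.2 kcal/mol; +6.4 kcal/mol to +11.7 kcal/mol holds eight of ten; this step, one of those counted, lies inside that span. For a further step in this class, its reaction energy at B3LYP/def2-SVP plus 8.2 kcal/mol stands for the one at B3LYP-D3(BJ)/def2-SVP, with a margin of 3.5 kcal/mol, that span's farthest reach from its median; what the margin covers is the shift's spread among the counted steps, not the error of either level. Worked on this step, -9.2 kcal/mol plus 8.2 kcal/mol makes -1.0 kcal/mol, against 1.1 kcal/mol at B3LYP-D3(BJ)/def2-SVP, a gap of 2.1 kcal/mol, inside the margin.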